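The groups around the reacting atoms can be read straight off the drawing: `C[C@H]1[NH:1][C@H:8]1CC=O>>C[C@H]1[NH2+:1][C-:8]1CC=O`. This step is classed by the bonds that change in it: a hydrogen-nitrogen bond forms and a carbon-hydrogen bond breaks; the other members are steps that start from one molecule, taken from two public data sets and computed anew, that share this pattern. Of a structure only the changing bonds, and which of them have an atom in common, decide on membership; 9 non-hydrogen atoms is the largest member's size.

The reactant is a neutral three-membered ring made of one nitrogen and two carbons. N1 is the ring nitrogen and carries one hydrogen of its own. It is bonded on one side to the ring carbon that bears the methyl group and on the other side to C8. Besides its two ring bonds, C8 carries H8 and a side chain: a methylene group that bears an aldehyde group. Both ring carbons are drawn with a defined configuration in the reactant.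

The C8-H8 bond breaks and the N1-H8 bond forms, which hands H8 from a ring carbon to the ring nitrogen directly beside it. In the product, N1 bears two hydrogens and a formal positive charge. C8 bears no hydrogen, has a formal negative charge and is drawn with no configuration. The two formal charges stand on neighbouring ring atoms, and the molecule as a whole is neutral.

On geometries from B3LYP-D3(BJ)/def2-SVP throughout: electronic energies in the gas phase, with barriers from the minimum at the reactant end of the path. The barrier of this step: 80.7 kcal/mol at M06-2X/def2-TZVP; 78.0 kcal/mol at ωB97M-V/def2-TZVP; the move, -2.7 kcal/mol. Over 223 steps of the class, computed alike, that change has a median of -1.2 kcal/mol; its middle eight tenths run from -2.5 kcal/mol to 0.0 kcal/mol: this step lies under the lower end of that span. The class moves by -1.2 kcal/mol in the median, by less than its allowance; on a single step the median may help or not; what carries over to a next step computed alike is the barrier at M06-2X/def2-TZVP plus the class's median, with an allowance of 1.3 kcal/mol, as an estimate of the barrier at ωB97M-V/def2-TZVP: of the steps counted, eight of ten or more bear that out. If nothing is added, this step's barrier at M06-2X/def2-TZVP is 2.7 kcal/mol off the one at ωB97M-V/def2-TZVP; the class's median added gives a sum of 79.5 kcal/mol, 1.5 kcal/mol away: outside the allowance. This step is one of the 223 steps counted.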